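How high is the barrier of this step, and which number should I quote?

Let us read the structures first: `c1cc(ccc1C(=O)N[C@H](CC)[C@H]1[C@@H]2C[C@@H](n3cnc4c3nc[c:8]([F:6])c4)C[C@H]12)Cl.c1cn[n-:2]c1>>C1[C@H]2[C@H]([C@@H](CC)NC(=O)c3ccc(cc3)Cl)[C@H]2C[C@@H]1n1cnc2c1nc[c:8](-[n:2]1nccc1)c2.[F-:6]`. The substrate holds a six-membered ring with one nitrogen, fused to a five-membered ring with two nitrogens. On the ring with one nitrogen, C8 carries F6, and both ring neighbours of C8 are carbons bearing hydrogen. The pyrazolide is a five-membered ring with two adjacent nitrogens and a formal negative charge, drawn on N2. Between the two sides, C8-N2 forms and C8-F6 breaks. The change drawn is an attack of an anion at a halogen-bearing aromatic carbon.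

What energy does the saddle point of this step have, what kind of energy is being quoted, and from which zero? To fix terms, counting starts at the isolated molecules, in gas-phase electronic energy, where nothing else is named. The energies and coordinates were taken from OrbMol v2, which is a neural network potential. In these terms this step has a 4.6 kcal/mol barrier, in electronic energy, above the separated molecules. The path began from a single initial conformer.

Next comes the kind of energy. The treatment of low modes after Grimme places each vibration's entropy between that of a harmonic oscillator and that of a free rotor, closer to the rotor the softer the vibration, and leaves zero-point energy and enthalpy harmonic. With that treatment, the free energy gives a 16.9 kcal/mol barrier, in free energy (low modes treated after Grimme, at 298 K and 1 atm), above the isolated molecules. On the scale of free energy, the barrier counted from the separate molecules lies 12.3 kcal/mol above its value in electronic energy.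

Now the zero: are the two molecules taken apart, or bound to each other as one pair? The bound pair gives a 46.3 kcal/mol barrier, in electronic energy, above the complex of both partners. Counting from the two partners' complex instead of the separated molecules puts 41.7 kcal/mol on the electronic barrier. In free energy, the bound pair gives a 44.8 kcal/mol barrier, in free energy, above the partners' complex.

And where does the step lead? The step has a reaction energy of 10.7 kcal/mol, in electronic energy, between the path's two minima, with the products still together as one complex (a count from the complex of the reactants, not from the separated molecules). The potential mimics ωB97M-V in def2-TZVPD. To match DFT on similar steps, the energy of the saddle point was lowered by three tenths of a kcal/mol. A hydrogen bond that is not drawn joins a hydrogen on nitrogen of the substrate to a ring nitrogen of the pyrazolide at the start.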